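Trust nothing the drawing does not show, and begin with the drawing. At the reactant end of the path stand two separate molecules, `C[Si](C)(C)[N:3]=[N+:8]=[N-:6]` and `[CH:9]#[C:2]c1cccc(F)c1`, with no bond between them. One is an azide, a chain of three nitrogen atoms, N3, N8 and N6, with a trimethylsilyl group on N3. N8, the middle atom, carries the formal positive charge, and N6, the terminal atom, carries the formal negative charge. The other is an alkyne: C2 and C9 are joined by a triple bond, C2 bears a benzene ring holding one fluorine, and C9 bears a hydrogen.

The step as drawn is `C[Si](C)(C)[N:3]=[N+:8]=[N-:6].Fc1cccc([C:2]#[CH:9])c1>>C[Si](C)(C)[n:3]1[n:8][n:6][cH:9][c:2]1-c1cccc(F)c1`. As drawn, from left to right, this step is a 1,3-dipolar cycloaddition of an azide to an alkyne.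

Compare the two sides atom by atom. N3 keeps its silicon and N6 stays at the far end of the chain from it. Two bonds form, N3-C2 and N6-C9, and the drawn product holds a ring of five atoms: N3, N8, N6, C9 and C2. N3-N8, N8-N6 and C2-C9 remain in that ring as links. The silicon-bearing nitrogen N3 is therefore neighbour to the aryl-bearing carbon C2, and the hydrogen stays on C9.

The drawing ends there, and any number needs its terms: energies are given in electronic energy at B3LYP-D3(BJ)/def2-SVP in the gas phase and a barrier is counted from the complex of the two partners, unless something else is named. For the bonds, the charges are IAO charges and the bond orders are of Wiberg's kind, in the IAO basis.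

A drawn bond says nothing of distance, and the pairs to watch are N3 with C2 and N6 with C9. How far apart are they at a point on the climb, and what does that point cost? The point at 26% of the stretch of the path in which the bonds change has an electronic energy at B3LYP-D3(BJ)/def2-SVP in the gas phase of 22.4 kcal/mol above the complex of the two partners, with 2.26 Å for N3-C2 (bond order 0.21), 2.14 Å for N6-C9 (0.28).

The transition state is the next thing to test. Where on the stretch does it lie? 32% of the stretch of the path in which the bonds change lies before the transition state. Does the count by bond orders call it early or late? Early or late is judged here by the bond orders: on average the two forming bonds have come 25% of their way at the transition state (early under 40%, late over 60%), which makes it early; the place on the way, in per cent of the stretch, is a second measure.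

How high is it? The climb comes to a barrier of 23.1 kcal/mol at B3LYP-D3(BJ)/def2-SVP in the gas phase, in electronic energy, above the complex of the two partners. Beside that stands a barrier of 26.5 kcal/mol at ωB97M-V/def2-TZVP//B3LYP-D3(BJ)/def2-SVP in the gas phase, in electronic energy, above the complex of the two partners. The path has a single stage.

Then the other edge of the stretch, with N3-C2 and N6-C9 under scrutiny once again: what lengths and bond orders do they have there? The point at 100% of the stretch of the path in which the bonds change has an electronic energy at B3LYP-D3(BJ)/def2-SVP in the gas phase of 43.7 kcal/mol below the complex of the two partners, with 1.48 Å for N3-C2 (bond order 1.16), 1.38 Å for N6-C9 (1.31). The point at 100% of that stretch is not the path's end: its energy stands 13.4 kcal/mol above the minimum at the product end of the path. The calculation gives a reaction energy of -57.1 kcal/mol at B3LYP-D3(BJ)/def2-SVP in the gas phase, in electronic energy, between the minima at the two ends of the path.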